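Here is the step I have to run in my head: `C1(/C=C/C([NH:8][CH2:4]C(=O)OC)=O)CCc2ccccc2C=1Cl.c12ccccc2C(=O)[N:1](C1=O)[O:9]>>O=C(OC)[CH:4][NH:8]C(/C=C/C1CCc2ccccc2C=1Cl)=O.O=C1c2ccccc2C(=O)[N:1]1[OH:9]`. The forecaster thought at once of C4 between the amide nitrogen and the ester group. The forecaster had the structures, the changing bonds, the method and what was asked, but no number. The reaction is a hydrogen atom transfer to the phthalimide N-oxyl radical. I go through its reasoning one step at a time.

It reasoned that the nitrogen lone pair would donate into the half-filled orbital on C4, and that the ester carbonyl would accept from it. The C4-H4 bond should then be considerably weaker than an ordinary alkyl carbon-hydrogen bond. It should be somewhat weaker even than a benzylic one. The forecaster expected the new oxygen-hydrogen bond to be moderately strong. It expected a step that gives off energy, and it reasoned that this would help the barrier.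

The forecaster argued that polar effects would work somewhat against this. It reasoned that the electrophilic oxyl radical would prefer a hydridic hydrogen. It judged that the ester group would withdraw charge from C4, and that the amide nitrogen would be partly tied up by its own carbonyl. The transition state should therefore gain less from charge transfer than the bond strengths alone would suggest. It reasoned that alignment of the breaking bond with the amide and ester pi systems would have to develop, and that this would cost a little.

The forecaster pictured H4 close to the centre between C4 and O9 at the saddle point. It reasoned that the energy given off would shift H4 slightly toward the carbon.

Now I turn to the calculation, and I take the energy first. For the energies, gas-phase electronic energy is meant, measured from the complex of the two partners. Both energies and geometries were taken from OrbMol v2, a neural network potential. The potential aims to copy ωB97M-V/def2-TZVPD. A small network trained on related steps at the potential's target DFT level corrected the electronic energies.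

The step carries a reaction energy that comes to 4.9 kcal/mol between the path's two minima, where the products stay together as one complex. At this level and between these minima, the guess that the step would give off energy did not hold. Next comes a barrier of 22.5 kcal/mol. The blind guess of 12.0 kcal/mol for the barrier lay 10.5 kcal/mol too low. The barrier starts from a single conformer and arrangement of the partners, and a lower one is not ruled out.

That settles the energy. Now I look at the atoms around the transfer. The optimised structures give C4-N8 at 1.44 Å at the reactant end, C4-N8 at 1.39 Å at the saddle and C4-N8 at 1.36 Å in the path's last minimum. Beside these I set N1-O9 at 1.25 Å at the path's reactant end, N1-O9 at 1.31 Å in the transition structure and N1-O9 at 1.36 Å at the product end.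

Now the hydrogen itself, on the carbon side. The calculation yields C4-H4 at 1.09 Å at the path's start and C4-H4 at 1.30 Å in the transition state. The forecast of 1.27 Å for C4-H4 came out 0.03 Å too short.

Then the oxygen side. Here I find H4-O9 at 0.97 Å at the path's end and H4-O9 at 1.25 Å in the transition state. The forecast of 1.28 Å for H4-O9 came out 0.03 Å too long. Zero-point energy is missing from the electronic energies, while a hydrogen moves in this step.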